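`Fc1ccccc1[C:3]#[N+:6][S-:5].FC(F)[C:8]#[CH:9]>>Fc1ccccc1-[c:3]1[n:6][s:5][c:8](C(F)F)[cH:9]1`

`COC(=O)C[C:3]#[N+:6][S-:5].FC(F)[C:8]#[CH:9]>>COC(=O)C[c:3]1[n:6][s:5][c:8](C(F)F)[cH:9]1`

Each of the two reactions drawn here, read from left to right, is a 1,3-dipolar cycloaddition of a nitrile sulfide to an alkyne.

The same alkyne and the same three-atom reacting unit stand in both reactions. The alkyne has a terminal triple bond: C9 carries a hydrogen, and C8 carries a difluoromethyl group. The other partner in each reaction is a nitrile sulfide, the chain C3, N6, S5, drawn with a triple bond between C3 and N6, a positive charge on N6 and a negative charge on S5. In both the 2-fluorophenyl member and the (methoxycarbonyl)methyl member, two bonds form: C3-C9 joins one end of the chain to the terminal alkyne carbon, and S5-C8 joins the other end to the carbon bearing the difluoromethyl group. No bond is drawn as breaking outright. C3-N6 and C9-C8 are triple bonds on the left of the drawing and ring bonds on the right.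

The one group that is changed sits on C3, an atom that gains a bond. In the 2-fluorophenyl member, C3 carries a benzene ring, and the fluorine stands on the ring carbon next to the point of attachment. In the (methoxycarbonyl)methyl member, C3 carries a methylene carbon, which bears a methyl ester group.

Each product is an isothiazole, a five-membered ring of three carbons, one nitrogen and one sulfur. The ring runs C3, N6, S5, C8, C9 and back to C3, with the difluoromethyl group on C8, a hydrogen on C9 and the changed group on C3.

The geometries come from B3LYP-D3(BJ)/def2-SVP for both levels; the two barriers have the same kind of zero: the separated molecules; no lower barrier is named where the two lie within 1.0 kcal/mol; every barrier below is an electronic energy in the gas phase. The 2-fluorophenyl member's barrier stands at 11.8 kcal/mol and the (methoxycarbonyl)methyl member's at 9.2 kcal/mol at B3LYP/def2-SVP: the (methoxycarbonyl)methyl member has the lower barrier, by 2.6 kcal/mol. The 2-fluorophenyl member comes to a barrier of 4.9 kcal/mol at B3LYP-D3(BJ)/def2-SVP, the (methoxycarbonyl)methyl member to one of 2.5 kcal/mol; between the two lies a gap of 2.4 kcal/mol, the (methoxycarbonyl)methyl member being the lower. The barriers move by -6.9 kcal/mol for the 2-fluorophenyl member and by -6.7 kcal/mol for the (methoxycarbonyl)methyl member between B3LYP/def2-SVP and B3LYP-D3(BJ)/def2-SVP; the gap, the (methoxycarbonyl)methyl member's barrier less the 2-fluorophenyl member's, goes from -2.6 kcal/mol to -2.4 kcal/mol: a move of 0.2 kcal/mol. Over 312 counted pairs, made of 247 reactions of this class, barriers move by 7.7 kcal/mol in the median, gaps by 0.3 kcal/mol, each taken without its sign; in eight of ten pairs the gap moves by 0.8 kcal/mol at most; among the 111 pairs with a called gap at B3LYP/def2-SVP the order is the same at B3LYP-D3(BJ)/def2-SVP for 79, the other way round for 5 and too close to call for 27; this pair is among those counted. Should a further pair of this class come up, the gap at B3LYP/def2-SVP carries over to B3LYP-D3(BJ)/def2-SVP as it is, within 0.8 kcal/mol in eight cases of ten; against a gap's 0.3 kcal/mol, a barrier's own median move is 7.7 kcal/mol: twice as much or more; these numbers leave aside how near either level comes to the truth. This pair's own move of the gap, 0.2 kcal/mol, lies within the 0.8 kcal/mol that covers eight cases of ten; the order of the two holds, with the (methoxycarbonyl)methyl member the lower at B3LYP/def2-SVP as at B3LYP-D3(BJ)/def2-SVP.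

How often such an estimate holds was counted on some computed cases of the class; for further cases it may hold less often.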